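Look at what sits around the reacting atoms in `CCC/[C:2]([CH2:9]CC)=[O+:5]/[O-:8]>>CCC/[C:2](=[CH:9]/CC)[O:5][OH:8]`. On the left, C2 carries a propyl group and C9, and C9 in turn carries an ethyl group, H9 and one further hydrogen. The step drawn here, read from left to right, is a 1,4-shift of a hydrogen from the syn alkyl group of a carbonyl oxide to its end oxygen. What is the molecule on the left? It is the carbonyl oxide `CCC[C:2]([CH2:9]CC)=[O+:5][O-:8]`: C2 is double-bonded to O5, O5 bears a formal positive charge, and the end oxygen O8 bears a formal negative charge. And on the right? It is `CC/[CH:9]=[C:2](/CCC)[O:5][OH:8]`, a neutral alkene with a hydroperoxy group on C2: O5 is singly bonded to C2 and to O8, and O8 carries the former H9. Of the two alkene carbons, C9 bears the ethyl group and C2 the propyl group. Which bonds are new, and which are gone? H9 passes from C9 to O8: H9-O8 forms and H9-C9 breaks. C9-C2 rises to a double bond, and C2-O5 drops to a single bond.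

All energies are electronic energies in the gas phase; the geometries come from B3LYP-D3(BJ)/def2-SVP and stay the same at both levels; reaction energies are differences between the reactant and the product, each at its lowest located minimum. This step's reaction energy is -18.2 kcal/mol at M06-2X/def2-TZVP and -16.9 kcal/mol at ωB97M-V/def2-TZVP; that is a shift of +1.3 kcal/mol. Within the class, over 62 counted steps, the shift has its median at +1.7 kcal/mol; +1.3 kcal/mol to +2.2 kcal/mol holds eight of ten; among those counted, this step lies at the lower end of that span. For a further step in this class, add 1.7 kcal/mol to the value at M06-2X/def2-TZVP, and the result estimates its reaction energy at ωB97M-V/def2-TZVP, usually to within 0.5 kcal/mol, that span's farthest reach from its median; such a margin covers the move from one level to the other and says nothing of the error left at the second. Applied to this step, the rule turns -18.2 kcal/mol into -16.5 kcal/mol (plus 1.7 kcal/mol); the value computed at ωB97M-V/def2-TZVP is -16.9 kcal/mol; the difference, 0.4 kcal/mol, is inside the margin.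

How often such an estimate holds was counted on some computed cases of the class; for further cases it may hold less often.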